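Study notes on one step: `C[C:4]#[N+:6][CH2-:2].COC[C:5]1=[CH:7]CCC1>>COC[C@:5]12CCC[C@H:7]1[C:4](C)=[N:6][CH2:2]2`.

On first sight of these structures the forecaster thought of a reactive high-lying dipole.

As drawn, from left to right, this step is a 1,3-dipolar cycloaddition of a nitrile ylide to an alkene.

Partner A is `[CH2-:2][N+:6]#[C:4]C`, which bears C2, C4 and N6, and partner B is `COC[C:5]1=[CH:7]CCC1`, which bears C5 and C7.

Reading partner A along its chain: C4 carries the methyl group, N6 stands between C4 and C2, and C2 is the methylene end. N6 has the formal plus charge and C2 the formal minus charge. In partner B, C5 and C7 are the two ends of the ring double bond. C5 carries the methoxymethyl group and C7 carries a hydrogen. The carbocycle of partner B has five ring atoms. Two bonds form, C4-C7 and C2-C5, and C7-C5 drops to a single bond. In the product a new ring closes through C2, N6, C4, C7 and C5, with a carbon-nitrogen double bond between C4 and N6.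

The forecaster reasoned that trading two pi bonds for two sigma bonds should release a great deal of energy. The forecaster concluded that such a step should have an early transition state with long forming bonds. For the height of the barrier, the alkene came next. The forecaster judged the alkene to be unactivated and thought its alkyl groups would help a nucleophilic dipole only marginally. Approach at the substituted carbon C5 should also work against the addition. The forecaster expected a barrier above that of an acceptor-substituted alkene but still accessible. For the lengths, C2 was thought to be the nucleophilic end and C4 the electrophilic end, which is probably mistaken, as the nucleophilic end of such a nitrile ylide is usually the nitrile carbon, here C4. The forecaster reasoned that C2 had the harder approach to C5 and that C4 had the easier one to C7. The forecaster concluded that C4-C7 should be the shorter forming bond at the saddle point and that C2-C5 should stay the longer one.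

Now the calculation. What follows is electronic energy at ωB97M-V/def2-TZVP on geometries from B3LYP-D3(BJ)/def2-SVP in the gas phase, with each barrier counted from the separated molecules, wherever nothing else is named.

The climb to the saddle point appears first as a barrier that comes to 3.7 kcal/mol in electronic energy above the separated molecules at B3LYP-D3(BJ)/def2-SVP in the gas phase. The figure to keep is a barrier that comes to 7.1 kcal/mol in electronic energy above the separated molecules at ωB97M-V/def2-TZVP//B3LYP-D3(BJ)/def2-SVP in the gas phase. The blind forecast of 12.0 kcal/mol for the barrier in electronic energy above the separated molecules at ωB97M-V/def2-TZVP//B3LYP-D3(BJ)/def2-SVP in the gas phase came out 4.9 kcal/mol too high.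

Over the whole step the calculation has a reaction energy that comes to -80.0 kcal/mol in electronic energy between the separate, relaxed molecules of the two sides at ωB97M-V/def2-TZVP//B3LYP-D3(BJ)/def2-SVP in the gas phase.

What goes into the saddle point energy, partner by partner? On the cost side stands 10.4 kcal/mol of electronic energy to distort partner A into its transition-state shape at B3LYP-D3(BJ)/def2-SVP in the gas phase. Next to it stands 5.3 kcal/mol of electronic energy to distort partner B into its transition-state shape at B3LYP-D3(BJ)/def2-SVP in the gas phase. Against these stands an electronic interaction energy of -12.1 kcal/mol between the two distorted partners at the transition state at B3LYP-D3(BJ)/def2-SVP in the gas phase.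

Now the geometry of that point. The optimised structure is a true saddle point, with a single imaginary frequency of 314i cm-1. Its first forming bond comes out with C4-C7 at 2.41 Å at the transition state, and the forecast of 2.20 Å for C4-C7 came out 0.21 Å too short. For the partner bond the structure has C2-C5 at 2.54 Å; the forecast of 2.45 Å for C2-C5 came out 0.09 Å too short, which counts as a hit. For scale, the finished bonds have C4-C7 at 1.52 Å at the product end of the path and C2-C5 at 1.56 Å. Looking at the motion across the barrier, C4-C7 makes up 38% of the stretching of the two forming bonds in the imaginary mode, and C2-C5 makes up 62% of the stretching of the two forming bonds in the imaginary mode.

Next, how far the bonding has come at that geometry. Bond orders are Wiberg bond orders in the IAO basis and charges are IAO charges, at B3LYP-D3(BJ)/def2-SVP. The saddle point carries a C4-C7 bond order of 0.23 at the transition state and a C2-C5 bond order of 0.21. Among the bonds already present in the partners, the structure has a C7-C5 bond order of 1.61 and a C2-N6 bond order of 1.44. Along the whole route, the path runs in one stage, and along the path C4-C7 and C2-C5 change together. At the saddle point itself, C4-C7 and C2-C5 are about equally far along at the transition state. Bond by bond, C4-C7 has made 23% of its change in bond order at the transition state, and C2-C5 has made 22% of its change in bond order. As a single figure, the two forming bonds have made 22% of their change in bond order on average. On where the saddle point sits, the blind forecast that the transition state would be early holds: the saddle point is early.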